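Start with the bonds you have to make and break in `CO[C:4](=[CH2:3])[N-:2][N+:8]#[C:1]C1CCC1>>CO[C:4]1=[N:2][N:8]=[C:1](C2CCC2)[CH2:3]1`. What must be made? C1-C3, the one new bond, which joins the carbon carrying the cyclobutyl group to the methylene end. What must be broken? As drawn, no bond breaks outright. N2-C4 rises to a double bond. C4-C3 drops to a single bond. C1-N8 is drawn triple on the left and double on the right. The formal charges on N2 and N8 are gone on the right, and C1, C3, C4, N2 and N8 now make a five-membered ring. As drawn, from left to right, this step is a 1,5-electrocyclisation of an N-vinyl nitrile imine.

Where were these structures found? The saddle point and the minima on both sides were optimised at B3LYP-D3(BJ)/def2-SVP, in the gas phase, and every other level you meet here is a single point on those geometries. That leaves two open questions for you. How high is the barrier at each level? And how large is each shift against the geometry's own level? Energies are given in electronic energy at B3LYP-D3(BJ)/def2-SVP in the gas phase and a barrier is counted from the reactant at its lowest located minimum, unless something else is named.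

What does the geometry's own level give? The climb from the reactant comes out in the calculation as a 15.5 kcal/mol barrier at B3LYP-D3(BJ)/def2-SVP in the gas phase, in electronic energy, above the reactant at its lowest located minimum. Now the single points, one functional after another and, within each, one basis set after another. The first single point gives a 14.7 kcal/mol barrier at B3LYP/6-31G(d)//B3LYP-D3(BJ)/def2-SVP in the gas phase, in electronic energy, above the reactant at its lowest located minimum. The second gives a 14.7 kcal/mol barrier at B3LYP-D3(BJ)/def2-TZVP//B3LYP-D3(BJ)/def2-SVP in the gas phase, in electronic energy, above the reactant at its lowest located minimum. The third comes to a 16.5 kcal/mol barrier at M06-2X/def2-TZVP//B3LYP-D3(BJ)/def2-SVP in the gas phase, in electronic energy, above the reactant at its lowest located minimum. The fourth yields a 14.0 kcal/mol barrier at ωB97X-D/6-311+G(d,p)//B3LYP-D3(BJ)/def2-SVP in the gas phase, in electronic energy, above the reactant at its lowest located minimum. The fifth gives a 14.7 kcal/mol barrier at ωB97X-D/def2-TZVP//B3LYP-D3(BJ)/def2-SVP in the gas phase, in electronic energy, above the reactant at its lowest located minimum.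

What about the other end of the path, where the ring stands closed? For the product, the calculation gives a -42.8 kcal/mol reaction energy at B3LYP-D3(BJ)/def2-SVP in the gas phase, in electronic energy, between the reactant and the product, each at its lowest located minimum. Taking the single points in the same order, you meet a -45.6 kcal/mol reaction energy at B3LYP/6-31G(d)//B3LYP-D3(BJ)/def2-SVP in the gas phase, in electronic energy, between the reactant and the product, each at its lowest located minimum, and then a -42.8 kcal/mol reaction energy at B3LYP-D3(BJ)/def2-TZVP//B3LYP-D3(BJ)/def2-SVP in the gas phase, in electronic energy, between the reactant and the product, each at its lowest located minimum. Next comes a -48.3 kcal/mol reaction energy at M06-2X/def2-TZVP//B3LYP-D3(BJ)/def2-SVP in the gas phase, in electronic energy, between the reactant and the product, each at its lowest located minimum. The series closes with a -52.3 kcal/mol reaction energy at ωB97X-D/6-311+G(d,p)//B3LYP-D3(BJ)/def2-SVP in the gas phase, in electronic energy, between the reactant and the product, each at its lowest located minimum, and then a -51.0 kcal/mol reaction energy at ωB97X-D/def2-TZVP//B3LYP-D3(BJ)/def2-SVP in the gas phase, in electronic energy, between the reactant and the product, each at its lowest located minimum.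

Now back to the barrier and to the second question: how large is each shift? Begin with the first single point: set against B3LYP-D3(BJ)/def2-SVP, B3LYP/6-31G(d)//B3LYP-D3(BJ)/def2-SVP moves the barrier, counted from the reactant at its lowest located minimum, by 0.8 kcal/mol: the two values count as about the same; both barriers are in electronic energy in the gas phase. For the second single point, set against B3LYP-D3(BJ)/def2-SVP, B3LYP-D3(BJ)/def2-TZVP//B3LYP-D3(BJ)/def2-SVP moves the barrier, counted from the reactant at its lowest located minimum, by 0.8 kcal/mol: the two values count as about the same; both barriers are in electronic energy in the gas phase. The next shift belongs to the fourth single point: set against B3LYP-D3(BJ)/def2-SVP, ωB97X-D/6-311+G(d,p)//B3LYP-D3(BJ)/def2-SVP lowers the barrier, counted from the reactant at its lowest located minimum, by 1.5 kcal/mol; both barriers are in electronic energy in the gas phase. Then the fifth: set against B3LYP-D3(BJ)/def2-SVP, ωB97X-D/def2-TZVP//B3LYP-D3(BJ)/def2-SVP moves the barrier, counted from the reactant at its lowest located minimum, by 0.8 kcal/mol: the two values count as about the same; both barriers are in electronic energy in the gas phase.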